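What sits on the atoms that react? The step as drawn is `F/[CH:4]=[CH:2]/[CH:7]=[CH2:6].COC(=O)C[CH:9]=[O:8]>>COC(=O)C[C@H:9]1[CH2:6][CH:7]=[CH:2][C@H:4](F)[O:8]1`. Along the chain C4, C2, C7, C6, the end C4 bears the fluorine and the other end, C6, is an unsubstituted methylene end. In the partner, C9 is the aldehyde carbon, O8 is its oxygen, and a methylene link joins C9 to the ester group. As drawn, from left to right, this step is a hetero-Diels-Alder reaction of a diene with a heterodienophile.

What has to change? Two bonds form, C6-C9 and C4-O8. C9-O8 drops to a single bond, C6-C7 and C2-C4 each drop to a single bond, and C7-C2 rises to a double bond. At the transition state the reacting atoms form a ring of six atoms, on the exo path.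

What should such a pair cost? The forecaster reasoned that an aldehyde carbonyl would be a weak partner for a diene. It thought the chain ending in the ester would offer little extra activation. And what should come back at the end? The forecaster reasoned that two pi bonds would be traded for two new single bonds, with the conjugation of the diene lost. It thought a carbonyl going to an ether would release less than an alkene going to an alkane. It expected fluorine and oxygen on the same carbon to help the product along.

Before any number can be trusted, what is being counted has to be fixed: the setting, unless another is named: electronic energy, ωB97M-V/def2-TZVP//B3LYP-D3(BJ)/def2-SVP, the gas phase, with a barrier measured from the separated molecules. How high, then, is the saddle point? The calculation finds a barrier that comes to 19.8 kcal/mol in electronic energy above the separated molecules at ωB97M-V/def2-TZVP//B3LYP-D3(BJ)/def2-SVP in the gas phase. The blind forecast of 23.0 kcal/mol for the barrier in electronic energy above the separated molecules at ωB97M-V/def2-TZVP//B3LYP-D3(BJ)/def2-SVP in the gas phase was 3.2 kcal/mol too high.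

But counted from where? Two partners may also be counted from the complex that they form. Counted from the complex of the two partners the barrier in electronic energy at B3LYP-D3(BJ)/def2-SVP in the gas phase is 4.9 kcal/mol higher than counted from the separated molecules. The depth of the complex is no sharp number here: in a double-zeta basis close partners borrow each other's basis functions, and that lowers both the complex and the transition state by a few kcal/mol against the separated molecules. What does the count from the complex come to in the setting fixed above? The calculation returns a barrier that comes to 21.7 kcal/mol in electronic energy above the complex of the two partners at ωB97M-V/def2-TZVP//B3LYP-D3(BJ)/def2-SVP in the gas phase.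

What happens to the number when only the method changes and the structures stay? With the saddle point and the minima on both sides kept as optimised at B3LYP-D3(BJ)/def2-SVP, the barrier in electronic energy above the separated molecules in the gas phase comes to 13.1 kcal/mol at B3LYP-D3(BJ)/def2-SVP, 21.0 kcal/mol at B3LYP/6-31G(d), 19.8 kcal/mol at M06-2X/def2-TZVP, 16.7 kcal/mol at ωB97X-D/def2-SVP and 19.8 kcal/mol at ωB97M-V/def2-TZVP. How far does each method move off the value of the geometry's own level? First, set against B3LYP-D3(BJ)/def2-SVP, B3LYP/6-31G(d)//B3LYP-D3(BJ)/def2-SVP raises the barrier, counted from the separated molecules, by 7.9 kcal/mol; both barriers are in electronic energy in the gas phase. Next, set against B3LYP-D3(BJ)/def2-SVP, M06-2X/def2-TZVP//B3LYP-D3(BJ)/def2-SVP raises the barrier, counted from the separated molecules, by 6.7 kcal/mol; both barriers are in electronic energy in the gas phase. And finally, set against B3LYP-D3(BJ)/def2-SVP, ωB97X-D/def2-SVP//B3LYP-D3(BJ)/def2-SVP raises the barrier, counted from the separated molecules, by 3.6 kcal/mol; both barriers are in electronic energy in the gas phase.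

Where does the step lead? The path ends on a reaction energy that comes to -35.8 kcal/mol in electronic energy between the minima at the two ends of the path at ωB97M-V/def2-TZVP//B3LYP-D3(BJ)/def2-SVP in the gas phase. The geometry's own level has a reaction energy that comes to -31.9 kcal/mol in electronic energy between the minima at the two ends of the path at B3LYP-D3(BJ)/def2-SVP in the gas phase. The relaxed molecules give a reaction energy that comes to -38.6 kcal/mol in electronic energy between the separate, relaxed molecules of the two sides at ωB97M-V/def2-TZVP//B3LYP-D3(BJ)/def2-SVP in the gas phase. The blind forecast of -20.0 kcal/mol for the reaction energy in electronic energy between the separate, relaxed molecules of the two sides at ωB97M-V/def2-TZVP//B3LYP-D3(BJ)/def2-SVP in the gas phase was 18.6 kcal/mol too high.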